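In the step `C/[N:5]=[C:1](\C)[O:4][C:7](=O)c1ccc(Br)cc1>>C[N:5]([C:1](C)=[O:4])[C:7](=O)c1ccc(Br)cc1`, N5-C7 forms and O4-C7 breaks. As drawn, from left to right, this step is a Mumm rearrangement. Reactant and product are isomers, and both are neutral. The reactant is an isoimide. Its C1 carries a methyl group, a double bond to N5 and a single bond to O4. N5 bears a methyl group of its own. O4 links C1 to C7, the carbonyl carbon of a benzoyl group, and the benzene ring of that group has a bromine atom para to C7. C7 passes from O4 to N5, which places a nitrogen on C7 where the reactant has an oxygen. At C1, the bond C1-O4 rises to a double bond and C1-N5 drops to a single bond. O4 is therefore the carbonyl oxygen of an acetyl group on the product side. The product is an imide, in which N5 bears three carbon substituents: its methyl group, the acetyl group through C1 and the para-bromobenzoyl group through C7. A reaction energy is the difference between the reactant and the product, each at its lowest located minimum; the comparison is of electronic energies in the gas phase; the geometries come from B3LYP-D3(BJ)/def2-SVP and stay the same at both levels. For this step the calculation gives a reaction energy of -15.7 kcal/mol at B3LYP-D3(BJ)/def2-SVP and of -14.3 kcal/mol at B3LYP-D3(BJ)/def2-TZVP; that is a shift of +1.4 kcal/mol. In this class, with 147 steps counted, the shift has its median at +2.1 kcal/mol; +1.2 kcal/mol to +2.8 kcal/mol holds eight of ten; this step is among those counted and lies inside that span. As to a further step of the class, the reaction energy at B3LYP-D3(BJ)/def2-TZVP is estimated as the one at B3LYP-D3(BJ)/def2-SVP plus 2.1 kcal/mol, allowing 0.9 kcal/mol, that span's farthest reach from its median; such a margin covers the move from one level to the other and says nothing of the error left at the second. For this step the rule yields -15.7 kcal/mol plus 2.1 kcal/mol, that is -13.6 kcal/mol; at B3LYP-D3(BJ)/def2-TZVP the calculation gives -14.3 kcal/mol; the two values lie 0.7 kcal/mol apart, inside the margin.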